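`C[O:8][C@@H:9](N)[CH:2](O)O`

Two bonds have to be made, C9-H2 and C2-O8, and two have to be broken, C2-H2 and C9-O8. The reaction as drawn is `C[O:8][C@@H:9](N)[CH:2](O)O>>C[O:8][C:2](O)(O)[CH2:9]N`. In the reactant `C[O:8][C@@H:9](N)[CH:2](O)O`, C9 carries the methoxy group through O8, an amino group and a hydrogen, and its neighbour C2 carries two hydroxyl groups and H2. In the product `C[O:8][C:2](O)(O)[CH2:9]N`, C2 carries O8 and the two hydroxyl groups, and C9 is a methylene unit that carries the amino group and the former H2. The methoxy group and H2 thus trade places across the two neighbouring carbons: H2 moves from C2 to C9, and O8 moves from C9 to C2. C2 and C9 each exchange one partner. The carbon-carbon bond stands on both sides of the equation, the methyl group stays on O8, and the hydroxyl groups and the amino group stay on the carbons that carry them in the reactant. C9 is a stereocentre as drawn in the reactant and is none in the product. At the transition state the reacting atoms make up a ring of four atoms, C2, C9, O8 and H2.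

Three matters are open in this case: where the transition state lies on the path, how high it stands, and how the four bonds share out their changes in time. Throughout this discussion, the level is B3LYP-D3(BJ)/def2-SVP in the gas phase and the energies are given in electronic energy, unless something else is named; a barrier is counted from the minimum at the reactant end of the path. Likewise, the bond orders are of Wiberg's kind, in the IAO basis and the charges are IAO charges.

Where does the transition state lie? The transition state comes at 21% of the stretch of the path in which the bonds change. The atom to look at there is H2, with its bonds to C2 and C9. At 21% of the stretch of the path in which the bonds change the electronic energy at B3LYP-D3(BJ)/def2-SVP in the gas phase is 77.8 kcal/mol above the minimum at the reactant end of the path, with C9-H2 at 1.47 Å (bond order 0.44), C2-O8 at 2.51 Å (0.05), C2-H2 at 1.66 Å (0.26), C9-O8 at 1.94 Å (0.34). Computed, the climb to the transition state comes out as a barrier in electronic energy above the minimum at the reactant end of the path at B3LYP-D3(BJ)/def2-SVP in the gas phase that comes to 77.8 kcal/mol. Beside it the calculation places a barrier in electronic energy above the minimum at the reactant end of the path at ωB97M-V/def2-TZVP//B3LYP-D3(BJ)/def2-SVP in the gas phase that comes to 83.4 kcal/mol.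

How far have the bond changes come there as a whole? Judged by how far the bond changes have come at the transition state, 47% on average (under 40% early, over 60% late), the transition state is central; the per cent of the stretch says where it lies on the way, which is another measure. Of the two new bonds, which has come further there? C9-H2 is further along than C2-O8 at the transition state. And of the two carbon-oxygen bonds? At the transition state, C2-O8 is less advanced than C9-O8.

Do the four bonds change together or one after the other? Along the path C9-O8 changes before C2-O8, and along the path C9-H2 changes before C2-O8. Along the path C2-O8 lags behind C2-H2. For the two bonds at O8, C9-O8 is half changed at 16% of the stretch of the path in which the bonds change, and C2-O8 is half changed at 77% of that stretch. The path has a single stage.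

The next bond to look at is C2-O8. At 98% of the stretch of the path in which the bonds change the electronic energy at B3LYP-D3(BJ)/def2-SVP in the gas phase is 4.2 kcal/mol above the minimum at the reactant end of the path, with C9-H2 at 1.10 Å (bond order 0.94), C2-O8 at 1.69 Å (0.69), C2-H2 at 2.17 Å (0.00), C9-O8 at 2.38 Å (0.02). At 98% of that stretch the path is not yet at its end: the energy there lies 16.5 kcal/mol above the minimum at the product end of the path. The step has a reaction energy in electronic energy between the minima at the two ends of the path at B3LYP-D3(BJ)/def2-SVP in the gas phase that comes to -12.3 kcal/mol.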